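Read as drawn, the groups on and next to the reacting atoms stand in this scheme: `CC(=O)/[CH:7]=[N+:9](\C)[CH2-:2].FC(F)(F)[CH:5]=[CH2:1]>>CC(=O)[C@H:7]1[N:9](C)[CH2:2][CH2:1][C@@H:5]1C(F)(F)F`. The step drawn here, read from left to right, is a 1,3-dipolar cycloaddition of an azomethine ylide to an alkene.

The azomethine ylide `CC(=O)/[CH:7]=[N+:9](\C)[CH2-:2]` is an open chain with three reacting atoms: C7, N9 and C2. C7 carries an acetyl group and one hydrogen, and a double bond links it to the nitrogen. N9 bears a methyl group and the positive formal charge. C2 is a methylene end with the negative formal charge, so the ylide as drawn is neutral overall. The carbonyl group of the acetyl substituent stands directly on C7 and is drawn unchanged on both sides of the arrow.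

The alkene `FC(F)(F)[CH:5]=[CH2:1]` has two reacting atoms. C1 is its unsubstituted methylene end, with two hydrogens. C5 carries one hydrogen and the trifluoromethyl group, whose three fluorines sit on the carbon attached to C5. C5-C1 is the double bond of this partner.

Two bonds form in this step. C7-C5 joins the acetyl-bearing carbon of the ylide to the trifluoromethyl-bearing carbon of the alkene, and C2-C1 joins the two methylene ends. C5-C1 and C7-N9 each drop to a single bond.

The product `CC(=O)[C@@H:7]1[C@@H:5](C(F)(F)F)[CH2:1][CH2:2][N:9]1C` holds a new five-membered ring made of C7, N9, C2, C1 and C5, and it carries no formal charges. The acetyl and trifluoromethyl groups stand on the neighbouring ring carbons C7 and C5, both stereocentres as drawn, and N9 keeps its methyl group. The transition state of the step is exo, with the acetyl carbonyl group s-cis to the reacting C7-N9 double bond.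

Counted from the complex of the two partners: electronic energies, gas phase, geometries from B3LYP-D3(BJ)/def2-SVP throughout. The two molecules first bind to a complex that lies 7.6 kcal/mol below them at B3LYP-D3(BJ)/def2-SVP; the saddle point lies above that complex and 5.2 kcal/mol below the separated molecules: hence the barriers here count from the complex. Keep basis-set superposition in mind: with a double-zeta basis, partners that sit close use each other's basis functions, so the complex and the saddle point both come out a few kcal/mol too low relative to the separated molecules. 2.4 kcal/mol at B3LYP-D3(BJ)/def2-SVP, 4.5 kcal/mol at ωB97M-V/def2-TZVP: this step's barrier moves by +2.1 kcal/mol between the two. Among the 308 steps of its class computed alike the median move is +1.5 kcal/mol; between +0.4 kcal/mol and +2.5 kcal/mol lie eight of ten: this step lies inside that span. Add the class's median to a barrier at B3LYP-D3(BJ)/def2-SVP: in eight of ten or more of these steps the sum lay within 1.1 kcal/mol of the barrier at ωB97M-V/def2-TZVP; on a next step of the class allow for as much. For this step the sum is 3.9 kcal/mol and the barrier at ωB97M-V/def2-TZVP 4.5 kcal/mol: 0.6 kcal/mol apart, within the allowance; taken as it is, the barrier at B3LYP-D3(BJ)/def2-SVP misses that at ωB97M-V/def2-TZVP by 2.1 kcal/mol; this step is one of the 308 steps counted.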